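A: On the page stands `O=[C:2]1[CH:8]=[C:5](Cl)[C@H:6]1c1ccncc1>>O=[C:2]=[CH:8]/[C:5](Cl)=[CH:6]/c1ccncc1`. The forecaster reasoned at once that the ring would bend open along C2-C6 and would not cleave heterolytically.

B: What is in that ring?

A: Four carbons: C2 with the carbonyl oxygen, then C8, then C5 with the chlorine, then C6 with the pyridyl ring. C2-C6 breaks. C8-C5 drops to a single bond, while C2-C8 and C5-C6 gain double-bond character.

B: And the name for the step?

A: The step drawn here, read from left to right, is an electrocyclic ring opening of a cyclobutenone to a vinylketene.

B: Which group did the forecast care about?

A: The forecaster reasoned that the pyridyl ring would be the key group. C6 should flatten during the stretch of C2-C6, and conjugation with the pyridyl ring should stabilise the transition state.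

B: And the chlorine on C5?

A: The forecaster expected a mild effect from it, perhaps a slight lowering of the barrier through lone-pair donation.

B: So how high should the barrier be?

A: The forecaster expected a free energy barrier somewhat below that of the parent ring because of the aryl group.

B: What about the shape of the transition state?

A: The forecaster expected C2-C6 to be stretched well past a plain single bond with the termini already partly rotated. The forecaster concluded that the transition state would be central because the pi system would be only partly reorganised.

B: Then to the calculation. How long does C2-C6 get?

A: The optimised path runs from a C2-C6 distance of 1.59 Å at the reactant end of the path to a C2-C6 distance of 2.14 Å at the transition state. The forecast of 2.15 Å for C2-C6 is 0.01 Å longer than the calculated value and counts as a hit.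

B: Is there anything on the way to that point?

A: The path runs in one stage, and the transition state carries a single imaginary frequency of 474i cm-1.

B: How high is the climb?

A: For the energies, the level is ωB97M-V/def2-TZVP//B3LYP-D3(BJ)/def2-SVP in the gas phase and the energies are given in free energy (harmonic, 1 M), unless something else is named; a barrier is counted from the reactant at its lowest located minimum. The ring opening costs a barrier of 22.4 kcal/mol in free energy (harmonic, 1 M) above the reactant at its lowest located minimum at ωB97M-V/def2-TZVP//B3LYP-D3(BJ)/def2-SVP in the gas phase. The blind forecast of 26.0 kcal/mol for the barrier in free energy (harmonic, 1 M) above the reactant at its lowest located minimum at ωB97M-V/def2-TZVP//B3LYP-D3(BJ)/def2-SVP in the gas phase lies 3.6 kcal/mol over the calculated value.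

B: And the two ends of the step?

A: For the whole step the calculation has a -2.9 kcal/mol reaction energy in free energy (harmonic, 1 M) between the separate, relaxed molecules of the two sides at ωB97M-V/def2-TZVP//B3LYP-D3(BJ)/def2-SVP in the gas phase.

B: What do the charges on the two ends of the stretched bond do?

A: Charges are IAO charges and bond orders are Wiberg bond orders in the IAO basis, at B3LYP-D3(BJ)/def2-SVP. At one end the path carries C6 with a charge of -0.17 e at the reactant end of the path and C6 with a charge of -0.24 e at the transition state. At the other end stand C2 with a charge of 0.38 e at the reactant end of the path and C2 with a charge of 0.41 e at the transition state.

B: How far have the bonds come?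

A: The stretched ring bond shows a bond order of 0.38 for C2-C6. Beside it stand a bond order of 1.30 for C2-C8, a bond order of 1.24 for C5-C6 and a bond order of 1.44 for C8-C5. C2-C6 has covered 59% of the way to its product bond order. The blind forecast that the transition state would be central holds: the transition state is central.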